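`Fc1cccc([N:6]=[N+:2]=[N-:1])c1.COB(OC)[CH:9]=[CH2:5]`

The ring of atoms in which the bonds change has five members: N6, N2 and N1 of the azide, and C5 and C9 of the alkene. The reaction as drawn is `Fc1cccc([N:6]=[N+:2]=[N-:1])c1.COB(OC)[CH:9]=[CH2:5]>>COB(OC)[C@H:9]1[N:6](c2cccc(F)c2)[N:2]=[N:1][CH2:5]1`. As drawn, from left to right, this step is a 1,3-dipolar cycloaddition of an azide to an alkene. The azide brings N6, the nitrogen attached to the fluorinated benzene ring, and the terminal nitrogen N1, with N2 between them. The alkene brings the methylene end C5 and the carbon C9, which carries the boron atom with its two methoxy groups. Two bonds form, N6-C9 and N1-C5, and they close a ring. C9-C5 drops to a single bond, and N6-N2 drops to a single bond. The product is a five-membered ring of three nitrogen atoms and two carbon atoms. The boron group stays on C9 and the benzene ring on N6.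

With the structures in place, the height of the saddle point between them is open. What is the barrier of this step? Is it one number, or does its value depend on the kind of energy quoted? How far do zero-point energy, enthalpy, free energy, the treatment of low modes and the standard state each shift it?

For what follows, the level is ωB97M-V/def2-TZVP//B3LYP-D3(BJ)/def2-SVP in the gas phase, the energies are given in electronic energy and a barrier is counted from the separated molecules, unless something else is named. The bare electronic energy is the starting point, and here the calculation finds a 16.3 kcal/mol barrier at ωB97M-V/def2-TZVP//B3LYP-D3(BJ)/def2-SVP in the gas phase, in electronic energy, above the separated molecules. Zero-point energy is the energy of vibration that every molecule retains at absolute zero. With this term, the step has a 17.6 kcal/mol barrier at ωB97M-V/def2-TZVP//B3LYP-D3(BJ)/def2-SVP in the gas phase, in electronic energy with zero-point energy, above the separated molecules. At B3LYP-D3(BJ)/def2-SVP in the gas phase, electronic energy with zero-point energy in place of electronic energy raises the barrier, counted from the separated molecules, by 1.3 kcal/mol. The next kind is enthalpy, where the step has a 17.0 kcal/mol barrier at ωB97M-V/def2-TZVP//B3LYP-D3(BJ)/def2-SVP in the gas phase, in enthalpy, above the separated molecules. At B3LYP-D3(BJ)/def2-SVP in the gas phase, enthalpy in place of electronic energy moves the barrier, counted from the separated molecules, by 0.7 kcal/mol: the two values count as about the same. Free energy then brings a 31.2 kcal/mol barrier at ωB97M-V/def2-TZVP//B3LYP-D3(BJ)/def2-SVP in the gas phase, in free energy (harmonic, 1 atm), above the separated molecules. At B3LYP-D3(BJ)/def2-SVP in the gas phase, free energy (harmonic, 1 atm) in place of electronic energy raises the barrier, counted from the separated molecules, by 14.9 kcal/mol. The low modes are the next point of choice. Treated after Grimme, they give a 32.2 kcal/mol barrier at ωB97M-V/def2-TZVP//B3LYP-D3(BJ)/def2-SVP in the gas phase, in free energy (low modes after Grimme, 1 atm), above the separated molecules. At B3LYP-D3(BJ)/def2-SVP in the gas phase, free energy (low modes after Grimme, 1 atm) in place of electronic energy raises the barrier, counted from the separated molecules, by 15.9 kcal/mol. The standard state is the final choice. At the molar standard state, the harmonic treatment gives a 29.3 kcal/mol barrier at ωB97M-V/def2-TZVP//B3LYP-D3(BJ)/def2-SVP in the gas phase, in free energy (harmonic, 1 M), above the separated molecules. At B3LYP-D3(BJ)/def2-SVP in the gas phase, free energy (harmonic, 1 M) in place of electronic energy raises the barrier, counted from the separated molecules, by 13.0 kcal/mol. The Grimme treatment of the low modes at that standard state gives a 30.3 kcal/mol barrier at ωB97M-V/def2-TZVP//B3LYP-D3(BJ)/def2-SVP in the gas phase, in free energy (low modes after Grimme, 1 M), above the separated molecules. At B3LYP-D3(BJ)/def2-SVP in the gas phase, free energy (low modes after Grimme, 1 M) in place of electronic energy raises the barrier, counted from the separated molecules, by 14.0 kcal/mol. All these numbers describe one and the same saddle point.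

Where the step leads is the remaining question. The step has a -26.0 kcal/mol reaction energy at ωB97M-V/def2-TZVP//B3LYP-D3(BJ)/def2-SVP in the gas phase, in electronic energy, between the minima at the two ends of the path. The path shows a -21.5 kcal/mol reaction energy at B3LYP-D3(BJ)/def2-SVP in the gas phase, in electronic energy, between the minima at the two ends of the path.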